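The reactant end of the path holds two partners, the nitrile sulfide `CCCC#[N+][S-]` and the ketone `O=C1CCC1`. The step as drawn is `CCC[C:7]#[N+:3][S-:9].C1C[C:2](=[O:1])C1>>CCC[C:7]1=[N:3][S:9][O:1][C:2]12CCC2`. As drawn, from left to right, this step is a 1,3-dipolar cycloaddition of a nitrile sulfide to a carbonyl group. This way round is one of two ways in which these two partners could add; calculation alone does not settle which way such partners take in an experiment.

Take the nitrile sulfide. A propyl chain ends in C7, C7 is joined to N3 by a triple bond, and N3 is joined to S9. N3 carries a formal positive charge and S9 a formal negative one. The three atoms C7, N3 and S9 make up a chain with C7 and S9 as its two ends.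

The ketone is a ring of four carbon atoms with one carbonyl group on it. The remaining three ring carbons are plain methylene groups. Its carbonyl carbon is C2, and C2 carries O1 by a double bond. As drawn, nothing links the two partners at this end of the path.

The product shows which bonds have to change. Two bonds form: C7-C2 forms and S9-O1 forms. A new ring closes through C7, N3, S9, O1 and C2. C2 belongs to this new ring and to the old carbon ring. C2-O1 drops to a single bond. C7-N3 is drawn triple in the nitrile sulfide and double in the product, where C7 still bears the propyl chain. The formal charges on N3 and S9 are gone in the product.

The numbers need a convention. What follows is electronic energy at B3LYP-D3(BJ)/def2-SVP in the gas phase, with each barrier counted from the complex of the two partners, wherever nothing else is named. Further, by bond order is meant the Wiberg bond order in the IAO basis.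

The pairs of atoms to watch are C7 with C2 and S9 with O1: at 1% of the stretch of the path in which the bonds change, the electronic energy at B3LYP-D3(BJ)/def2-SVP in the gas phase is 11.5 kcal/mol above the complex of the two partners, with C7-C2 at 2.57 Å (bond order 0.05), S9-O1 at 2.79 Å (0.04).

Where does the transition state lie? 44% of the stretch of the path in which the bonds change lies before the transition state.

How high does it stand? The calculation gives a 23.2 kcal/mol barrier at B3LYP-D3(BJ)/def2-SVP in the gas phase, in electronic energy, above the complex of the two partners. Beside it stands a 27.1 kcal/mol barrier at ωB97M-V/def2-TZVP//B3LYP-D3(BJ)/def2-SVP in the gas phase, in electronic energy, above the complex of the two partners.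

How far have the two forming bonds come at the transition state? Early or late is judged here by the bond orders: on average the two forming bonds have come 37% of their way at the transition state (early under 40%, late over 60%), which makes it early; the place on the way, in per cent of the stretch, is a second measure. The path runs in one stage.

The bonds to look at here are C7-C2 and S9-O1: at 49% of the stretch of the path in which the bonds change, the electronic energy at B3LYP-D3(BJ)/def2-SVP in the gas phase is 22.7 kcal/mol above the complex of the two partners, with C7-C2 at 1.88 Å (bond order 0.54), S9-O1 at 2.47 Å (0.31).

From the point at 49% of that stretch the energy has 29.1 kcal/mol yet to fall to the minimum at the product end of the path. For the whole step there is a reaction energy of -6.4 kcal/mol at B3LYP-D3(BJ)/def2-SVP in the gas phase, in electronic energy, between the minima at the two ends of the path. B3LYP-D3(BJ)/def2-SVP puts this step's reaction energy too high: on the same geometries ωB97M-V/def2-TZVP gives -17.6 kcal/mol.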